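`C[N+:2](C)(C)[N-:8][C:1](=[O:6])[c:3]1ccccc1Cl`

Start from the drawing: N2 carries three methyl groups and a formal plus charge, and it is bonded directly to N8, which carries a formal minus charge and the acyl carbon C1. C1 bears a double bond to O6 and is bonded to ring carbon C3 of a benzene ring, and the ring carbon next to C3 bears a chlorine. The whole reaction as drawn: `C[N+:2](C)(C)[N-:8][C:1](=[O:6])[c:3]1ccccc1Cl>>C[N:2](C)C.Clc1cccc[c:3]1[N:8]=[C:1]=[O:6]`. As drawn, from left to right, this step is a Curtius-type rearrangement of an N-acyl aminimide, the carbon group passing from the acyl carbon to nitrogen as the tertiary amine leaves. The reactant, `C[N+:2](C)(C)[N-:8][C:1](=[O:6])[c:3]1ccccc1Cl`, is a single molecule, neutral overall, with its plus and minus charges on neighbouring nitrogens. On the way to the products, C3-C1 breaks, N8-N2 breaks, C3-N8 forms, and C1-N8 rises to a double bond. N2 ends up neutral in trimethylamine, `CN(C)C`. The other product, `[O:6]=[C:1]=[N:8][c:3]1ccccc1Cl`, is an aryl isocyanate: N8 now bears ring carbon C3 and a double bond to C1, and C1 has N8 and O6 as its two neighbours. Measured from the reactant at its lowest located minimum, the two barriers share one level, B3LYP-D3(BJ)/def2-SVP in the gas phase, which also gave geometries and harmonic frequencies; in this class one molecule passes through the saddle point. At absolute zero the vibrations still hold energy, the zero-point energy; its change up to the saddle point corrects the electronic barrier. This step has an electronic barrier of 30.3 kcal/mol; with zero-point energy it stands at 26.6 kcal/mol: a correction of -3.7 kcal/mol. -4.0 kcal/mol is the median correction over 33 of the class's steps, and -4.2 kcal/mol to -3.9 kcal/mol holds four in five of them; the step told here lies over that range. For a further step of the class: its electronic barrier less 4.0 kcal/mol, margin 0.2 kcal/mol: enough in at least four of five counted steps. On this step the rule predicts 26.3 kcal/mol, the calculation finds 26.6 kcal/mol, 0.3 kcal/mol away, outside the margin.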